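`[CH:8]#[CH:3].c1cncc([S:1][OH:2])c1>>c1cncc([S@:1]([CH:3]=[CH2:8])=[O:2])c1`

`[CH:8]#[CH:3].C1CC1[S:1][OH:2]>>C1CC1[S@@:1]([CH:3]=[CH2:8])=[O:2]`

The pair shown is made of two reactions of a single class: each time, from left to right as drawn, a syn addition of a sulfenic acid to an alkyne over five centres, giving the vinyl sulfoxide.

The two reactions differ in one group, the group on S1: the 3-pyridyl member carries a 3-pyridyl group there, the cyclopropyl member a cyclopropyl group. The 3-pyridyl group is a six-membered ring of five carbons and one nitrogen, bonded to S1 through a ring carbon, with the nitrogen two ring bonds away from that carbon. The cyclopropyl group is a three-membered ring of carbons, bonded to S1 through one of them.

On the left-hand side of each reaction stand two separate molecules: the alkyne, with its atoms C3 and C8, and the sulfenic acid, in which S1 carries O2 and O2 carries H2. On the right-hand side stands one molecule, the vinyl sulfoxide, in which S1 carries the changed group, O2 and the vinyl group through C3.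

The right-hand side has two bonds that the left-hand side lacks: C3-S1 and C8-H2. The bond O2-H2 is gone. C8-C3 is triple on the left and double on the right, and the sulfur-oxygen bond is single on the left and double on the right. On both sides of both reactions the changed group sits directly on S1, an atom whose bonds change.

A difference of 1.0 kcal/mol or less is too close to call; above that, the lower reaction energy is the more negative or less positive one; the same structures, those optimised in the gas phase, are used in both media; a reaction energy is, for both members, the difference between the separate, relaxed molecules of the two sides, left-hand side subtracted from right-hand side; the reaction energies compared are electronic ones, from the single level B3LYP-D3(BJ)/def2-SVP.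

In the gas phase the 3-pyridyl member shows a reaction energy of -25.9 kcal/mol, the cyclopropyl member one of -29.4 kcal/mol, so that the cyclopropyl member lies 3.5 kcal/mol lower.

The reaction energies in a conductor-like polarizable continuum model of toluene are -24.7 kcal/mol (the 3-pyridyl member) and -28.3 kcal/mol (the cyclopropyl member); the two differ by 3.6 kcal/mol, with the cyclopropyl member the lower.

Run the cyclopropyl member's reaction forwards and the 3-pyridyl member's backwards, on paper: the energy of that exchange is the cyclopropyl member's reaction energy less the 3-pyridyl member's.

As the medium changes, the 3-pyridyl member's reaction energy shifts by +1.2 kcal/mol, the cyclopropyl member's by +1.1 kcal/mol; with its sign, the difference is -3.5 kcal/mol before and -3.6 kcal/mol after the change, 0.1 kcal/mol apart.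

The count for this class covers 279 pairs built from 200 reactions: the median sizes are 0.6 kcal/mol for the shift of a reaction energy and 0.3 kcal/mol for the change of a difference; in eight pairs out of ten the change stays at 0.5 kcal/mol or less; a lower member can be named in the gas phase in 191 pairs: in the conductor-like model of toluene the same member is lower in 181, the other in none, and the call is too close in 10; this pair was itself counted for the class.

In the case of one more pair from this class, no correction is applied: the difference in the gas phase is taken over in the conductor-like model of toluene, and eight times out of ten that misses by 0.5 kcal/mol or less; of the 191 ranked pairs the ranking survives in 181; single reaction energies are shifted at least twice as much, 0.6 kcal/mol against 0.3 kcal/mol in the median; the counts compare one setting with the other and give no verdict on the continuum model.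

Carried over unchanged, this pair's difference would be off by 0.1 kcal/mol, within the 0.5 kcal/mol allowed; the cyclopropyl member stays the lower member, in the gas phase and in the conductor-like model of toluene.

How often such an estimate holds was counted on some computed cases of the class; for further cases it may hold less often.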